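Student: What would somebody guess for this rearrangement from the drawn structures alone, and how do those guesses stand against the calculation?

Tutor: The forecaster thought at once of a shift around a ring of six carbons. Let me lay out the atoms, and then go through the guesses one at a time. The reactant is `C[C@:7](c1ccccc1)([CH2:9][CH:1]=[CH2:3])[CH:4]=[CH2:2]` and the product is `C/[C:7](c1ccccc1)=[CH:4]\[CH2:2][CH2:3][CH:1]=[CH2:9]`. C7 carries a methyl group, a phenyl group, the methylene C9 and the vinyl carbon C4. C9-C7 breaks. C3-C2 forms between the two terminal alkene carbons. C1-C9 rises to a double bond, and C7-C4 rises to a double bond. C3-C1 drops to a single bond, and C4-C2 drops to a single bond. The six reacting atoms form a ring at the transition state, and its shape is a boat.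

Now the reasoning behind the guesses. The forecaster reasoned that the boat brings the two allylic parts face to face, and it reasoned that this should cost energy. Against that, the forecaster argued that the groups on C7 should ease the breaking of C9-C7. It pictured radical-like character developing on C7, which the phenyl ring was expected to spread out. The barrier was expected to come down through this effect. The forecaster inferred that the breaking bond would run on while the forming bond would trail. It therefore expected C3-C2 to be the longer of the two distances at the saddle point. The forecaster judged that both events would be in progress there, and it concluded that the electronic reorganisation would stand near its midpoint.

Next, what the calculation gives. The geometry comes first. At the start the calculation has C9-C7 measuring 1.56 Å at the reactant end of the path. At the saddle point it gives 2.37 Å for C3-C2 and 2.32 Å for C9-C7 at the transition state. To ask how much each bond has changed we need a convention: by bond order is meant the Wiberg bond order in the IAO basis, by charge the IAO charge, at B3LYP-D3(BJ)/def2-SVP. On that footing the calculation finds a C3-C2 bond order of 0.31 at the transition state and a C9-C7 bond order of 0.34. As for the pair, the two forming and breaking bonds have made 48% of their change in bond order on average. On the course of the path, the path runs in one stage.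

Then the energy, again with a convention: barriers are counted from the minimum at the reactant end of the path; unless something else is named they are given in enthalpy, in the gas phase, at ωB97M-V/def2-TZVP//B3LYP-D3(BJ)/def2-SVP. The calculation gives a barrier of 42.7 kcal/mol in enthalpy above the minimum at the reactant end of the path at ωB97M-V/def2-TZVP//B3LYP-D3(BJ)/def2-SVP in the gas phase.

Now the verdicts, guess by guess. On the new bond: the blind forecast of 2.25 Å for C3-C2 at the transition state came out 0.12 Å too short, which counts as a hit. On the bond that is given up: the forecast of 2.08 Å for C9-C7 came out 0.24 Å too short. On where the saddle point lies along the path: the blind forecast that the transition state would be central holds: the transition state is central. On the height of the climb: the blind forecast of 39.0 kcal/mol for the barrier in enthalpy above the minimum at the reactant end of the path at ωB97M-V/def2-TZVP//B3LYP-D3(BJ)/def2-SVP in the gas phase came out 3.7 kcal/mol too low.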